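Give me the drawing before any numbers: `c1ccc([C:2]#[N+:4][CH2-:3])cc1.C/[CH:9]=[CH:1]\OC(F)(F)F>>C[C@@H:9]1[CH2:3][N:4]=[C:2](c2ccccc2)[C@@H:1]1OC(F)(F)F`. On the left, C2 carries a phenyl ring and is joined to N4, which bears the positive charge, and the negative charge is on the methylene end, C3. In the alkene, C9 carries a methyl group and C1 carries the oxygen of a trifluoromethoxy group. Each alkene carbon also has one hydrogen.

As drawn, from left to right, this step is a 1,3-dipolar cycloaddition of a nitrile ylide to an alkene.

Two bonds form, C2-C1 and C3-C9, while C1-C9 drops to a single bond and C2-N4 drops from a triple to a double bond. The product on the right has a five-membered ring made of C1, C2, N4, C3 and C9. The phenyl ring stays on C2, the methyl group on C9 and the trifluoromethoxy oxygen on C1.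

Before I plan around a step like this, I have two questions. How high is the barrier for this pair of molecules? And how far does that number differ when the same structures go to another level, for the barrier and for the reaction energy?

The saddle point and the minima on both sides were optimised at B3LYP-D3(BJ)/def2-SVP, and every other level here is a single point on those geometries. Unless something else is named, an energy here is an electronic energy at B3LYP-D3(BJ)/def2-SVP in the gas phase and a barrier is counted from the separated molecules.

To start with, the calculation gives a 4.0 kcal/mol barrier above the separated molecules, in electronic energy at B3LYP-D3(BJ)/def2-SVP in the gas phase. Across the whole step, the ring comes out with a reaction energy that comes to -70.7 kcal/mol between the separate, relaxed molecules of the two sides, in electronic energy at B3LYP-D3(BJ)/def2-SVP in the gas phase. Those are my reference figures, and each shift from here on is counted against them.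

The first single point swaps the basis set and nothing else. The barrier there is a 6.8 kcal/mol barrier above the separated molecules, in electronic energy at B3LYP-D3(BJ)/def2-TZVP//B3LYP-D3(BJ)/def2-SVP in the gas phase. The whole step carries a reaction energy that comes to -64.1 kcal/mol between the separate, relaxed molecules of the two sides, in electronic energy at B3LYP-D3(BJ)/def2-TZVP//B3LYP-D3(BJ)/def2-SVP in the gas phase. Put as a shift, going from B3LYP-D3(BJ)/def2-SVP to B3LYP-D3(BJ)/def2-TZVP//B3LYP-D3(BJ)/def2-SVP, in electronic energy in the gas phase, raises the barrier, counted from the separated molecules, by 2.8 kcal/mol.

Next I change the functional and go back to the original basis set. This level brings a 3.6 kcal/mol barrier above the separated molecules, in electronic energy at PBE0-D3(BJ)/def2-SVP//B3LYP-D3(BJ)/def2-SVP in the gas phase. For the whole step it brings a reaction energy that comes to -79.9 kcal/mol between the separate, relaxed molecules of the two sides, in electronic energy at PBE0-D3(BJ)/def2-SVP//B3LYP-D3(BJ)/def2-SVP in the gas phase. As a shift, going from B3LYP-D3(BJ)/def2-SVP to PBE0-D3(BJ)/def2-SVP//B3LYP-D3(BJ)/def2-SVP, in electronic energy in the gas phase, moves the barrier, counted from the separated molecules, by 0.4 kcal/mol: the two values count as about the same.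

Then the basis set is swapped again, on that same functional. Now the barrier stands as a 5.9 kcal/mol barrier above the separated molecules, in electronic energy at PBE0-D3(BJ)/def2-TZVP//B3LYP-D3(BJ)/def2-SVP in the gas phase. The ring comes with a reaction energy that comes to -75.0 kcal/mol between the separate, relaxed molecules of the two sides, in electronic energy at PBE0-D3(BJ)/def2-TZVP//B3LYP-D3(BJ)/def2-SVP in the gas phase. Here, going from B3LYP-D3(BJ)/def2-SVP to PBE0-D3(BJ)/def2-TZVP//B3LYP-D3(BJ)/def2-SVP, in electronic energy in the gas phase, raises the barrier, counted from the separated molecules, by 1.9 kcal/mol.

Two levels remain, and each brings a functional of its own. The one on the original basis set is next, with a 6.5 kcal/mol barrier above the separated molecules, in electronic energy at ωB97X-D/def2-SVP//B3LYP-D3(BJ)/def2-SVP in the gas phase. The whole step there shows a reaction energy that comes to -79.5 kcal/mol between the separate, relaxed molecules of the two sides, in electronic energy at ωB97X-D/def2-SVP//B3LYP-D3(BJ)/def2-SVP in the gas phase. As a shift, going from B3LYP-D3(BJ)/def2-SVP to ωB97X-D/def2-SVP//B3LYP-D3(BJ)/def2-SVP, in electronic energy in the gas phase, raises the barrier, counted from the separated molecules, by 2.5 kcal/mol.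

The last level pairs its functional with the basis set of the single points above. The calculation ends on an 8.3 kcal/mol barrier above the separated molecules, in electronic energy at M06-2X/def2-TZVP//B3LYP-D3(BJ)/def2-SVP in the gas phase. For the ring it has a reaction energy that comes to -72.1 kcal/mol between the separate, relaxed molecules of the two sides, in electronic energy at M06-2X/def2-TZVP//B3LYP-D3(BJ)/def2-SVP in the gas phase. Finally, going from B3LYP-D3(BJ)/def2-SVP to M06-2X/def2-TZVP//B3LYP-D3(BJ)/def2-SVP, in electronic energy in the gas phase, raises the barrier, counted from the separated molecules, by 4.3 kcal/mol.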